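`C[C@@H:7]1[N:3]=[N:6][CH2:5][CH:2]=[C:4]1Cc1ccccc1`

C7-N3 and C5-N6 have to be broken, and C7-C4 and C2-C5 have to be made double, in this reaction: `C[C@@H:7]1[N:3]=[N:6][CH2:5][CH:2]=[C:4]1Cc1ccccc1>>C/[CH:7]=[C:4](\Cc1ccccc1)[CH:2]=[CH2:5].[N:3]#[N:6]`. As drawn, from left to right, this step is a retro-Diels-Alder loss of dinitrogen from a 3,6-dihydropyridazine to a diene. The reactant is a six-membered ring of C7, N3, N6, C5, C2 and C4, with a double bond between N3 and N6 and another between C2 and C4. C7 carries a methyl group and one hydrogen, and it is a stereocentre as drawn. C5 is a methylene carbon. C2 carries one hydrogen, and C4 carries a benzyl group. The product side has two separate molecules. One is dinitrogen, made of N3 and N6, joined now by a triple bond. The other is an open-chain diene with the carbon chain C7, C4, C2, C5. C7-N3 and C5-N6 are gone, and the ring with them. C7-C4 rises to a double bond, C2-C5 rises to a double bond, and C4-C2 drops to a single bond. No pair of atoms that stood apart in the reactant is bonded in the products. In the diene, C7 is a double-bond carbon and no stereocentre, and C5 is a methylene end.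

Reaction energies are differences between the separate, relaxed molecules of the two sides; one set of geometries, optimised at B3LYP-D3(BJ)/def2-SVP, serves both levels; the energies are electronic, in the gas phase. For this step the calculation gives a reaction energy of -30.3 kcal/mol at B3LYP-D3(BJ)/def2-SVP and of -35.0 kcal/mol at ωB97M-V/def2-TZVP; that is a shift of -4.7 kcal/mol. Among the 345 steps counted for this class, the shift has its median at -5.0 kcal/mol; -6.5 kcal/mol to -3.4 kcal/mol holds eight of ten; among those counted, this step lies inside that span. On a further step of the class, the reaction energy at ωB97M-V/def2-TZVP is estimated as the one at B3LYP-D3(BJ)/def2-SVP less 5.0 kcal/mol, usually to within 1.6 kcal/mol (how far that span reaches from its median); what the margin covers is the shift's spread among the counted steps, not the error of either level. For this step the rule yields -30.3 kcal/mol less 5.0 kcal/mol, that is -35.3 kcal/mol, where ωB97M-V/def2-TZVP gives -35.0 kcal/mol; the two values lie 0.3 kcal/mol apart, inside the margin.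

How often such an estimate holds was counted on some computed cases of the class; for further cases it may hold less often.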